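What does it cost an aryl radical to bond to the terminal carbon of its own allyl group? Let us put the step on the board: `O=C(OCC)N(c1[c:7]cc(S(=O)(=O)N2C[C@@H](NC2=O)c2ccccc2)c(C)c1C)C[CH:3]=[CH2:9]>>O=S(c1c(c(C)c2[c:7](c1)[CH2:9][CH:3]CN2C(OCC)=O)C)(=O)N1C[C@H](c2ccccc2)NC1=O`. As drawn, the step is a closure of a six-membered ring by an aryl radical at an allyl group.

We begin by reading the structures. C7 is the ring carbon that carries the unpaired electron, and its neighbour in the ring carries the nitrogen. That nitrogen holds an ethoxycarbonyl group and the allyl group, in which C3 and C9 share the double bond and C9 is the terminal methylene. Elsewhere on the ring sit two methyl groups and a sulfonyl group, which joins the ring to a cyclic urea bearing a phenyl group.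

One bond has to form, C9-C7. C9-C3 falls to a single bond, and the drawn product places the unpaired electron on C3. No bond is drawn as breaking.

Two questions go on the board. How close are C7 and C9 at the saddle point? And how much has the bond between C9 and C3 stretched there? The computed structure shows a C9-C7 distance of 2.33 Å at the transition state, together with a C9-C3 length of 1.34 Å in the transition state. For comparison, we write up a C9-C3 distance of 1.32 Å at the reactant end of the path. On the other side of the board stand a C9-C7 distance of 1.51 Å in the path's last minimum and a C9-C3 distance of 1.49 Å at the path's end.

Now we turn to the energies. Barriers count from the path's first minimum, in gas-phase electronic energy. OrbMol v2 (a neural network potential) yielded energies and coordinates. How high does the barrier lie? The calculation shows a barrier of 4.2 kcal/mol. And what separates reactant and product in energy? Here we write down a reaction energy of -40.2 kcal/mol from start to end of the path. The path began from a single initial conformer. The potential aims to copy ωB97M-V in def2-TZVPD.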